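I begin with what the forecaster could see. It had the two reactants, `N=[C:6]=[N:8]C(N)O` and `C[CH3:4]`, and the product `[H]/N=C(\CC)NC(N)O`. It had the list of bonds that change. It had the level and the medium. It had no number from any calculation.

I read the structures myself. Ethane gives up one hydrogen, H4, from its carbon C4. The bond C4-H4 breaks. C4 attaches to the cumulated carbon C6, and C4-C6 forms. H4 goes to the nitrogen N8, and N8-H4 forms. N8 is the nitrogen that carries the carbon with the amino and hydroxy groups. The double bond N8-C6 drops to a single bond. The four reacting atoms, C4, H4, N8 and C6, make a ring of four at the saddle point. The product side is one molecule.

Now the forecaster's reasoning. The forecaster reasoned that the carbon-hydrogen bond of ethane is strong and nonpolar, and that it could give up its hydrogen only with heavy distortion. It reasoned that the four-membered arrangement would leave the hydrogen poorly bonded to both neighbours. The forecaster thought the central carbon was electrophilic and the nitrogen a competent acceptor, and it thought this would take something off the cost. It expected no help from the alkyl side. A very high barrier was therefore expected. The forecaster judged that the release of energy would pull the transition state toward the reactants, and it judged that the four-centre geometry would keep it central. The new carbon-carbon bond was expected to be long at the transition state. The hydrogen was expected to sit between C4 and N8 with both bonds stretched.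

I turn to the geometry at the saddle point. The calculation gives C4-C6 at 1.95 Å and N8-H4 at 1.39 Å and C4-H4 at 1.33 Å at the transition state.

How far has each bond changed? One definition is needed: by bond order is meant the Wiberg bond order in the IAO basis, by charge the IAO charge, at B3LYP-D3(BJ)/def2-SVP on the data set's geometries. At the saddle point the calculation gives C4-C6 with a bond order of 0.46 at the transition state, N8-H4 with a bond order of 0.31 and C4-H4 with a bond order of 0.36. The fourth bond of the ring appears as N8-C6 with a bond order of 1.46. On the shares of change: C4-C6 stands at 47% of its change in bond order, and N8-H4 stands at 35% of its change in bond order. For the breaking bond, C4-H4 stands at 63% of its change in bond order. On the two bonds to hydrogen: at the transition state, N8-H4 is less advanced than C4-H4. For the average, the three forming and breaking bonds have made 48% of their change in bond order on average at the transition state.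

What about the charges around the ring? The calculation puts -0.41 e on C4 and 0.32 e on H4. It puts -0.44 e on N8 and 0.33 e on C6.

Now I need energies, and a convention: the level is B3LYP-D3/TZVP in the gas phase and the energies are given in electronic energy, unless something else is named; a barrier is counted from the separate reactants, each as the data set optimised it on its own. The saddle point and the energies, at B3LYP-D3/TZVP, come from the RGD1 data set, which assigned the saddle point to this reaction with a trained classifier and reports no path followed from it at a DFT level; ours, on the data set's geometries, are the bond orders and charges, at B3LYP-D3(BJ)/def2-SVP. The calculation gives a 73.3 kcal/mol barrier in electronic energy at B3LYP-D3/TZVP in the gas phase (above the separate reactants, each as the data set optimised it on its own). For the two sides it gives a reaction energy of -24.2 kcal/mol in electronic energy at B3LYP-D3/TZVP in the gas phase (between the molecules of the two sides, each as the data set optimised it on its own). For the way back it gives a reverse barrier in electronic energy at B3LYP-D3/TZVP in the gas phase (above the product as the data set optimised it on its own) that comes to 97.5 kcal/mol.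

I take the verdicts one at a time. On the height of the barrier: the blind forecast of 68.0 kcal/mol for the barrier in electronic energy at B3LYP-D3/TZVP in the gas phase (above the separate reactants, each as the data set optimised it on its own) came out 5.3 kcal/mol too low. On the position of the transition state: the blind forecast that the transition state would be central holds: this is a central transition state. On the carbon-carbon distance: the blind forecast of 2.15 Å for C4-C6 at the transition state came out 0.20 Å too long. On the distance from nitrogen to hydrogen: the forecast of 1.40 Å for N8-H4 came out 0.01 Å too long, which counts as a hit.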